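In the case at hand, `CC[C:7](=[CH2:9])[CH2:2][O:4][S@@:3](C)=O>>CC[C:7]([CH2:9][S@:3](C)(=O)=[O:4])=[CH2:2]`, the drawing places an ethyl group on C7 and a methyl group on S3. As drawn, from left to right, this step is a [2,3] rearrangement of an allyl sulfinate to an allyl sulfone. On the reactant side, C7 is the inner carbon of an alkene whose methylene end is C9, and it also carries the methylene carbon C2. C2 is bonded to O4, which links it to S3, and S3 bears one doubly bonded oxygen in addition to its methyl group. On the product side, S3 is the sulfur of a methyl sulfone with two doubly bonded oxygens, one of them O4, and its bond to carbon runs to C9. C9-S3 is the new bond, and C2-O4 is lost. C7-C2 rises to a double bond, C9-C7 drops to a single bond, and O4-S3 rises to a double bond. At the transition state, the reacting atoms form a ring of five atoms.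

Reaction energies are differences between the reactant and the product, each at its lowest located minimum; the geometries come from B3LYP-D3(BJ)/def2-SVP and stay the same at both levels; electronic energies in the gas phase are used throughout. From B3LYP-D3(BJ)/def2-SVP to ωB97M-V/def2-TZVP this step's reaction energy goes from 1.8 kcal/mol to -13.2 kcal/mol; that is a shift of -15.0 kcal/mol; the two levels give the reaction energy opposite signs. In this class, with 97 steps counted, the shift has a median of -14.6 kcal/mol, eight of ten from -15.5 kcal/mol to -13.5 kcal/mol; this step is among those counted and lies inside that span. As to a further step of the class, take 14.6 kcal/mol off the value at B3LYP-D3(BJ)/def2-SVP, and the result estimates its reaction energy at ωB97M-V/def2-TZVP, allowing 1.1 kcal/mol, as far as that span reaches from the median; that margin is on the change of level alone. This step by the rule: 1.8 kcal/mol less 14.6 kcal/mol comes to -12.8 kcal/mol; at ωB97M-V/def2-TZVP the calculation gives -13.2 kcal/mol, 0.4 kcal/mol away, inside the margin.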